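`[CH:6]#[N+:4][O-:7].FC(F)(F)[C:1](C(F)(F)F)=[O:5]`

What has to happen to C6-O5, O7-C1, C6-N4, O5-C1 and N4-O7 in `[CH:6]#[N+:4][O-:7].FC(F)(F)[C:1](C(F)(F)F)=[O:5]>>FC(F)(F)[C:1]1(C(F)(F)F)[O:7][N:4]=[CH:6][O:5]1`, and what barrier does the step have?

As drawn, from left to right, this step is a 1,3-dipolar cycloaddition of a nitrile oxide to a carbonyl group.

Two bonds have to be made, C6-O5 and O7-C1, and no drawn bond is lost altogether. C6-O5 forms between the carbon of the nitrile oxide and the oxygen of the carbonyl group. O7-C1 forms between the oxygen of the nitrile oxide and the carbon of the carbonyl group.

The nitrile oxide is a chain of three heavy atoms, C6, N4 and O7. C6 has two neighbours, its one hydrogen and N4, and is triply bonded to N4. N4 bears a formal positive charge. O7 is singly bonded to N4 and bears a formal negative charge. The new bonds go to the two ends of this chain, C6 and O7.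

The other molecule is a ketone. C1 has three neighbours: O5, to which it is doubly bonded, and the carbons of two trifluoromethyl groups. The six fluorine atoms of these groups keep their bonds.

C6-N4 drops to a double bond, and O5-C1 drops to a single bond. N4-O7 is drawn single on both sides of the arrow.

The product holds a new five-membered ring of C1, O7, N4, C6 and O5, with two oxygen atoms and one nitrogen atom among its members. C1 now bears both ring oxygens and the two trifluoromethyl groups, C6 bears its hydrogen, O5 and the double bond to N4, and no atom carries a formal charge.

Electronic energies in the gas phase, barriers from the separated molecules; both levels on geometries from B3LYP-D3(BJ)/def2-SVP.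

-2.2 kcal/mol: by so much this step's barrier moves from M06-2X/def2-TZVP, 9.7 kcal/mol, to ωB97M-V/def2-TZVP, 7.5 kcal/mol.

Its class, 47 steps computed alike, has a median of -3.3 kcal/mol for that change, with eight of ten from -3.7 kcal/mol to -2.6 kcal/mol: this step lies over the upper end of that span.

In eight of ten or more of these steps the class's median, added to the barrier at M06-2X/def2-TZVP, gave the barrier at ωB97M-V/def2-TZVP to within 0.7 kcal/mol: on a next step of the class computed alike allow for that much.

On this step itself 9.7 kcal/mol with the median added gives 6.4 kcal/mol, 1.1 kcal/mol from the 7.5 kcal/mol at ωB97M-V/def2-TZVP: outside that allowance; with nothing added the two barriers lie 2.2 kcal/mol apart; this step is itself among the 47 steps counted.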